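`C[N+:1]([B-:8](F)(F)[CH2:5][C:4](c1c(F)c(F)c(F)c(F)c1F)=[CH2:7])=[CH2:9]>>C[N:1]([B:8](F)F)[CH2:9][CH2:7][C:4](c1c(F)c(F)c(F)c(F)c1F)=[CH2:5]`

`C[N+:1]([B-:8](F)(F)[CH2:5][C:4](c1ccc(F)cc1)=[CH2:7])=[CH2:9]>>C[N:1]([B:8](F)F)[CH2:9][CH2:7][C:4](c1ccc(F)cc1)=[CH2:5]`

Each of the two reactions drawn here, read from left to right, is a transfer of the allyl group from boron to the imine carbon within the adduct of an allylborane with an imine, over a ring of six, giving an aminoborane.

The single change between the two structures lies on C4: the pentafluorophenyl member carries there a phenyl ring with fluorine on all five free ring positions, and the 4-fluorophenyl member a phenyl ring with one fluorine, at the position opposite its link to C4. Everything else in the drawings is common to the two. In each reactant, N1 bears a formal positive charge and B8 a formal negative one. N1 carries a methyl group, is double-bonded to the methylene carbon C9 and is joined to B8. B8 carries two fluorines and the methylene carbon C5. C5 is joined to C4, and C4 is double-bonded to the terminal methylene carbon C7.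

In both members, C7-C9 forms and C5-B8 breaks. C4-C5 rises to a double bond, C7-C4 drops to a single bond, and N1-C9 drops to a single bond. The varied group stands on C4, the middle carbon of the allyl unit. C4 keeps its three neighbours throughout, and it stands next to C5, which loses the bond to B8, and to C7, which gains the bond to C9.

Each product carries no formal charges as drawn. N1 is bonded to the methyl group, to B8 with its two fluorines, and to C9. C9 is joined through C7 to C4, and C4, still bearing the member's ring, is double-bonded to C5, now a terminal methylene carbon.

A barrier means, for both members, the height above the reactant at its lowest located minimum; which barrier is the lower is said only for gaps over 1.0 kcal/mol; the numbers compared are electronic energies at B3LYP-D3(BJ)/def2-SVP; each structure is the one optimised in the gas phase, with the solvent model added by a single-point calculation.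

The pentafluorophenyl member's barrier stands at 7.1 kcal/mol and the 4-fluorophenyl member's at 3.2 kcal/mol in the gas phase; between the two lies a gap of 3.9 kcal/mol, the 4-fluorophenyl member being the lower.

In a conductor-like polarizable continuum model of acetonitrile one finds a barrier of 9.2 kcal/mol for the pentafluorophenyl member and of 4.9 kcal/mol for the 4-fluorophenyl member, a gap of 4.3 kcal/mol with the 4-fluorophenyl member as the lower.

Going from the gas phase to the conductor-like model of acetonitrile, the barrier of the pentafluorophenyl member moves by +2.1 kcal/mol, that of the 4-fluorophenyl member by +1.7 kcal/mol; the 4-fluorophenyl member's barrier less the pentafluorophenyl member's makes a gap of -3.9 kcal/mol before the change and of -4.3 kcal/mol after, a move of 0.4 kcal/mol.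

For the 101 pairs counted in this class, which 97 reactions make up, the sizes of the moves have these medians: 2.2 kcal/mol for a barrier, 0.5 kcal/mol for a gap; for eight of ten gaps the move is 1.0 kcal/mol or less; where the gap is called in the gas phase, in 71 pairs, the order holds in the conductor-like model of acetonitrile in 61, turns in none and is too close to call in 10; this pair is among those counted.

As for a further pair of this class, the gap in the gas phase carries over to the conductor-like model of acetonitrile as it is, within 1.0 kcal/mol in eight cases of ten; the barriers themselves move at least twice as far: 2.2 kcal/mol in the median against 0.5 kcal/mol; how true the continuum model is lies outside these numbers.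

Worked on this pair: a move of 0.4 kcal/mol, within the allowance of 1.0 kcal/mol; and the order stands: the lower barrier is the 4-fluorophenyl member's in the gas phase and in the conductor-like model of acetonitrile.

How often such an estimate holds was counted on some computed cases of the class; for further cases it may hold less often.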